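The bonds to be made and broken in `C[N@@+:6](c1ccc(Br)cc1)([CH2:8][C:4]#[CH:3])[O-:1]>>C[N:6](c1ccc(Br)cc1)[O:1][CH:3]=[C:4]=[CH2:8]` are C3-O1, which forms, and C8-N6, which breaks. As drawn, from left to right, this step is a [2,3] shift of propargylamine N-oxides to O-allenyl hydroxylamines. In the reactant, N6 carries a formal positive charge and four different groups: a methyl group, a para-bromophenyl group, the oxygen O1 and the methylene carbon C8. O1 is bonded to N6 alone and carries a formal negative charge. C8 is singly bonded to C4, and C4 is triply bonded to the terminal carbon C3, which bears one hydrogen. O1 and C3 are the two ends of the new connection, and the three carbons C3, C4 and C8 form the chain that shifts from nitrogen to oxygen. In the product `[CH2:8]=[C:4]=[CH:3][O:1][N:6](C)c1ccc(Br)cc1`, which has no formal charges, the new C3-O1 bond links the oxygen to the former alkyne terminus. C3-C4 drops to a double bond and C4-C8 rises to a double bond, giving an allene whose end C8 is now a terminal methylene group. N6 now bears three groups, having kept O1 and lost C8. In this class one molecule passes through the saddle point; its barriers here are measured from the reactant at its lowest located minimum, at B3LYP-D3(BJ)/def2-SVP, gas phase, on that level's own geometries and harmonic frequencies. The zero-point energy is the vibrational energy left at absolute zero; the saddle point's share less the starting point's is added to the electronic barrier. -1.7 kcal/mol: that is the correction of this step, whose barrier is 12.6 kcal/mol in electronic energy and 10.9 kcal/mol with zero-point energy. Four in five corrections among 36 counted steps of this class fall between -1.8 kcal/mol and -1.6 kcal/mol; the median is -1.7 kcal/mol; the step told here lies inside that range. The class's lesson for a further step: electronic barrier less 1.7 kcal/mol for the barrier with zero-point energy; a margin of 0.1 kcal/mol covered at least four in five counted steps. Here: 12.6 kcal/mol less 1.7 kcal/mol leaves 10.9 kcal/mol, against 10.9 kcal/mol computed: 0.0 kcal/mol apart, inside the margin. On the same geometries the more reliable ωB97M-V/def2-TZVP gives this step an electronic barrier of 22.6 kcal/mol.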